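Look at the reactant as drawn, `O=[C:2]([O:7][CH2:8][C:4]#[N:3])[NH2:1]`. You see a carbamate: the carbonyl carbon C2 carries the amino nitrogen N1 on one side and the ester oxygen O7 on the other. O7 is bonded to the methylene carbon C8, and C8 carries the cyano group, with C4 as its carbon and N3 as its nitrogen. The products are `[N:3]1=[C:4]([NH2:1])[CH2:8]1` and `O=[C:2]=[O:7]`. One is a three-membered ring made of N3, C4 and C8, with the amino group on C4. The other is carbon dioxide, built from C2, O7 and the carbonyl oxygen.

Which bonds have to change? N1-C4 forms and C8-N3 forms. C8-O7 breaks and C2-N1 breaks. The triple bond C4-N3 drops to a double bond, and C2-O7 rises to a double bond. At the transition state the reacting atoms form a ring of six atoms.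

What would somebody say who has only these drawings? The forecaster reasoned that the amino nitrogen would lean onto the nitrile carbon at the outset and push charge onto N3. It reasoned that only then would N3 close onto C8, and that the bond from C8 to O7 would stretch late, along with the loss of carbon dioxide. So the forecaster expected N1-C4 to change before C8-O7, and it expected a path in two stages over one saddle. The forecaster thought the small unsaturated ring would be a costly product, so the transition state should be late. The forecaster argued that two bonds to break, a linear nitrile to bend into a small ring and no catalyst or solvent to help should give a very high barrier.

Now follow the path from the reactant end. Two conventions come before any number. Note that by bond order is meant the Wiberg bond order in the IAO basis. Note also that energies are given in electronic energy at B3LYP-D3(BJ)/def2-SVP in the gas phase, unless something else is named, and a barrier is counted from the minimum at the reactant end of the path.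

Where is the top of the path, and where do the four bonds stand there? In the calculation, at 49% of the stretch of the path in which the bonds change the electronic energy at B3LYP-D3(BJ)/def2-SVP in the gas phase is 72.2 kcal/mol above the minimum at the reactant end of the path, with N1-C4 at 1.54 Å (bond order 0.77), C8-N3 at 2.19 Å (0.45), C8-O7 at 2.01 Å (0.31), C2-N1 at 1.71 Å (0.61). You can locate the saddle point on the same scale: the transition state comes at 49% of the stretch of the path in which the bonds change. On its position, the blind forecast that the transition state would be late does not hold: judged by how far the bond changes have come, the transition state is central.

How high is the climb? For this step the calculation gives a barrier in electronic energy above the minimum at the reactant end of the path at B3LYP-D3(BJ)/def2-SVP in the gas phase that comes to 72.2 kcal/mol. Beside it stands a barrier in electronic energy above the minimum at the reactant end of the path at ωB97M-V/def2-TZVP//B3LYP-D3(BJ)/def2-SVP in the gas phase that comes to 78.8 kcal/mol. As for the height, the blind forecast of 65.0 kcal/mol for the barrier in electronic energy above the minimum at the reactant end of the path at B3LYP-D3(BJ)/def2-SVP in the gas phase was 7.2 kcal/mol too low.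

Next, ask how the four bonds share the work at the saddle point. Among the two forming bonds, at the transition state, C8-N3 is less advanced than N1-C4. Among the two breaking bonds, C8-O7 is further along than C2-N1 at the transition state.

Now the sequence along the path, for the two bonds on which the forecaster committed itself. On the scale of the path, N1-C4 is half changed at 41% of the stretch of the path in which the bonds change, and C8-O7 is half changed at 44% of that stretch. The blind forecast that N1-C4 would change before C8-O7 along the path does not hold: along the path N1-C4 and C8-O7 change together.

Move on past the saddle point and look at the departing carbon dioxide and at the closing of the small ring. On the product side, at 75% of the stretch of the path in which the bonds change the electronic energy at B3LYP-D3(BJ)/def2-SVP in the gas phase is 46.2 kcal/mol above the minimum at the reactant end of the path, with N1-C4 at 1.40 Å (bond order 1.01), C8-N3 at 1.75 Å (0.85), C8-O7 at 2.45 Å (0.02), C2-N1 at 2.09 Å (0.20).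

One question is left: does the path have parts? The blind forecast that the path would run in two stages does not hold: the path has a single stage.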